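Student: When peracetic acid meets allyl acrylate, where along the path does the oxygen go over, and how high is the climb?

Tutor: Start with what the drawings show. The alkene partner is `C=CCOC(=O)[CH:2]=[CH2:3]`. C2 carries the ester group and one hydrogen, and C3 is a methylene end. The ester oxygen leads on to an allyl tail with a second carbon-carbon double bond, which appears unchanged in the product. The peracid is `C[C:8](=[O:5])[O:7][OH:6]`. Its carbon C8 bears a methyl group, the carbonyl oxygen O5 and the oxygen O7; O7 is bonded to O6, and O6 carries H6. In the products, `C=CCOC(=O)[C@H:2]1[CH2:3][O:6]1` and `C[C:8]([OH:5])=[O:7]`, O6 is part of a three-membered ring and the former H6 stands on O5. The list of changes can be read off directly. C2-O6 forms and C3-O6 forms. O6-O7 breaks and O6-H6 breaks. H6-O5 forms. In the transition state considered here, the ester carbonyl group is s-cis to the reacting C2-C3 double bond.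

What would one expect from the drawings alone? The forecaster reasoned that the ester group on C2 withdraws electron density and makes the double bond a poorer nucleophile toward O6. It reasoned that the attack of the double bond on O6 is what counts for the rate, so that the barrier should sit toward the upper end of those for epoxidations by a peracid. The forecaster thought the s-cis arrangement somewhat unfavourable, which should add to the climb. On the sequence, the forecaster argued that O6-O7 must stretch as the alkene captures O6, and that only then would O5 pull the proton over. The forecaster judged that the transition state would be central. It expected a single stage, since it pictured no stable intermediate between the complex and the products.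

Now the calculation. Two conventions apply: the level is B3LYP-D3(BJ)/def2-SVP in the gas phase and the energies are given in electronic energy, unless something else is named; a barrier is counted from the complex of the two partners. Also, by bond order is meant the Wiberg bond order in the IAO basis, by charge the IAO charge.

Follow the path from the reactant end and stop at the top. Look there at the two carbon-oxygen distances, at the oxygen-oxygen bond, and at where H6 stands between its two oxygens: at 42% of the stretch of the path in which the bonds change the electronic energy at B3LYP-D3(BJ)/def2-SVP in the gas phase is 24.3 kcal/mol above the complex of the two partners, with C2-O6 at 2.15 Å (bond order 0.29), C3-O6 at 1.88 Å (0.43), H6-O5 at 1.57 Å (0.18), O6-H6 at 1.02 Å (0.68), O6-O7 at 1.85 Å (0.50). Where is the saddle point? The transition state lies at 42% of the stretch of the path in which the bonds change. On its position, the blind forecast that the transition state would be central does not hold: judged by how far the bond changes have come, the transition state is early.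

The climb from the complex comes out as a barrier of 24.3 kcal/mol in electronic energy above the complex of the two partners at B3LYP-D3(BJ)/def2-SVP in the gas phase. A single-point energy on the same geometry yields a barrier of 33.3 kcal/mol in electronic energy above the complex of the two partners at ωB97M-V/def2-TZVP//B3LYP-D3(BJ)/def2-SVP in the gas phase. The blind forecast of 21.0 kcal/mol for the barrier in electronic energy above the complex of the two partners at B3LYP-D3(BJ)/def2-SVP in the gas phase was 3.3 kcal/mol too low.

What about the proton at the top? Here at the transition state, H6-O5 is less advanced than O6-O7, and H6-O5 and O6-H6 are about equally far along at the transition state. For the path as a whole, O6-O7 reaches half of its change at 43% of the stretch of the path in which the bonds change, while H6-O5 reaches half of its change at 77% of that stretch. As to the sequence of these two bonds, the blind forecast that O6-O7 would change before H6-O5 along the path holds: along the path O6-O7 changes before H6-O5. The two bonds to H6 can be asked about as a pair: along the path H6-O5 and O6-H6 change together.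

Is there any resting place on the way? The blind forecast that the path would run in one stage holds: the path runs in one stage.

Finally go to the product end and look at the same five bonds again, above all at the ring and at H6: at 98% of the stretch of the path in which the bonds change the electronic energy at B3LYP-D3(BJ)/def2-SVP in the gas phase is 20.6 kcal/mol below the complex of the two partners, with C2-O6 at 1.69 Å (bond order 0.81), C3-O6 at 1.43 Å (0.94), H6-O5 at 1.00 Å (0.71), O6-H6 at 1.60 Å (0.15), O6-O7 at 2.29 Å (0.03).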